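In the step `[Cl:4][C:6][Cl:9].CC(C)(c1cc(F)cc(F)c1)[C:1]#[CH:7]>>CC(C)(c1cc(F)cc(F)c1)[C:1]1=[CH:7][C@@:6]1([Cl:4])[Cl:9]`, C6 carries two chlorine atoms, Cl4 and Cl9, and no other substituent; C7 carries one hydrogen; and C1 carries a carbon that bears two methyl groups and a benzene ring. As drawn, from left to right, this step is an addition of a singlet carbene to an alkyne (a cyclopropene forms). The left side of the drawing holds two separate molecules. The carbene is a single carbon, C6, with two drawn bonds, one to each chlorine atom. The alkyne has C7 at its terminus, and C7 is joined to C1. The carbon attached to C1 has four carbon neighbours: C1, the two methyl carbons and one carbon of the benzene ring. That ring has a fluorine atom on each of its two meta positions, with one ring carbon between the two fluorine-bearing carbons. The right side of the drawing is one molecule, in which the carbene carbon is joined to both carbons of the former alkyne unit. Two bonds are new: C6-C7 forms, and C6-C1 forms. None of the drawn bonds is gone, and no atom leaves its partner; C7-C1 is drawn triple on the left and double on the right. The product contains a three-membered ring made up of C1, C7 and C6, with the double bond inside the ring. C6 now has four drawn bonds, and both chlorine atoms stand on this one ring carbon. The carbon with the two methyl groups is attached to the ring at C1 and lies outside it. The comparison is of electronic energies in the gas phase; the geometries come from B3LYP-D3(BJ)/def2-SVP and stay the same at both levels; by reaction energy is meant the difference between the separate, relaxed molecules of the two sides. This step's reaction energy is -66.8 kcal/mol at B3LYP/def2-SVP and -74.3 kcal/mol at B3LYP-D3(BJ)/def2-SVP: a shift of -7.5 kcal/mol. For this class (239 counted steps), the same change of level shifts the reaction energy by -4.7 kcal/mol in the median, by -7.8 kcal/mol to -3.3 kcal/mol in eight of ten; this step is among those counted and lies inside that span. For a further step of this class, the reaction energy at B3LYP-D3(BJ)/def2-SVP is estimated as the one at B3LYP/def2-SVP less 4.7 kcal/mol; the margin is 3.1 kcal/mol (how far the span above reaches from its median); it is the shift's spread that the margin measures: how near either level comes to the true value is another matter. On this step: -66.8 kcal/mol less 4.7 kcal/mol gives -71.5 kcal/mol; the value computed at B3LYP-D3(BJ)/def2-SVP is -74.3 kcal/mol, a gap of 2.8 kcal/mol, inside the margin. B3LYP-D3(BJ)/def2-SVP puts this step's reaction energy too low: on the same geometries ωB97M-V/def2-TZVP gives -68.1 kcal/mol.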